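`C[C:6]1=[C:4](c2ccccc2F)[CH2:5][O:3][S@:1](=O)[CH2:7]1`

How do I read this sulfur-containing ring, and what becomes of each of its atoms when it comes apart?

Let us take it patiently, from the drawing: C6 carries a methyl group and C4 an ortho-fluorophenyl group, while C5 and C7, the two methylene carbons beside them, are bonded to O3 and S1 in this reaction: `C[C:6]1=[C:4](c2ccccc2F)[CH2:5][O:3][S@:1](=O)[CH2:7]1>>C[C:6]([C:4](c1ccccc1F)=[CH2:5])=[CH2:7].O=[S:1]=[O:3]`. The step drawn here, read from left to right, is a retro-hetero-Diels-Alder loss of sulfur dioxide from a sultine to a diene.

The left side is one molecule, the sultine `C[C:6]1=[C:4](c2ccccc2F)[CH2:5][O:3][S@:1](=O)[CH2:7]1`. Walk round its six-membered ring and you meet C6, C4, C5, O3, S1 and C7, then C6 again. S1 also bears an oxygen outside the ring, joined by a double bond, and it is drawn as a stereocentre. The right side holds two molecules: the diene `C=C(C)C(=C)c1ccccc1F` and sulfur dioxide `O=S=O`. Neither side carries a formal charge.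

Now compare the two sides bond by bond. C7-S1 breaks, and C5-O3 breaks; the ring opens at these two places, and S1 leaves with O3 and its other oxygen. The right side has no new bond between atoms that were unconnected on the left. What is new lies in the order of bonds between atoms that stay joined: C7-C6 rises to a double bond and C4-C5 rises to a double bond, while C6-C4 drops to a single bond. The diene's chain runs C7, C6, C4, C5, with methylene ends at C7 and C5. In sulfur dioxide, O3-S1 rises to a double bond, beside the double bond that S1 already had to its other oxygen, and the stereocentre at S1 is gone.

Both levels are run on one set of geometries, from B3LYP-D3(BJ)/def2-SVP; a reaction energy is the difference between the separate, relaxed molecules of the two sides; electronic energies in the gas phase are used throughout. At B3LYP-D3(BJ)/def2-SVP this step's reaction energy is 17.8 kcal/mol; at B3LYP-D3(BJ)/def2-TZVP it is 7.1 kcal/mol: a shift of -10.7 kcal/mol. For this class (326 counted steps), the shift has a median of -10.8 kcal/mol, eight of ten from -11.6 kcal/mol to -10.1 kcal/mol; this step is among those counted and lies inside that span. On a further step of the class, take 10.8 kcal/mol off the value at B3LYP-D3(BJ)/def2-SVP, and the result estimates its reaction energy at B3LYP-D3(BJ)/def2-TZVP, with a margin of 0.8 kcal/mol, that span's farthest reach from its median; the margin tells how well the one level can stand in for the other in this class, not how accurate either is. Worked on this step, 17.8 kcal/mol less 10.8 kcal/mol makes 7.0 kcal/mol; at B3LYP-D3(BJ)/def2-TZVP the calculation gives 7.1 kcal/mol, a gap of 0.1 kcal/mol, inside the margin.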